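`C[CH:8]([OH:3])[CH:6](N)[CH:1]=O`

Notes on this step, for when I come back to it. Start with the drawing: C8 carries a methyl group and the hydroxyl oxygen O3, and its neighbour C6 carries an amino group and the aldehyde carbon C1. The reaction as drawn: `C[CH:8]([OH:3])[CH:6](N)[CH:1]=O>>C/[CH:8]=[CH:6]/N.O=[CH:1][OH:3]`.

Reading across the arrow, O3 leaves C8 and ends up on C1: C8-O3 breaks and C1-O3 forms. C6-C1 breaks as well, which takes the aldehyde carbon off the chain, and C8-C6 rises to a double bond. One fragment is the alkene with the amino group on C6; the other holds C1, its aldehyde oxygen and O3.

At the saddle point the reacting atoms C1, O3, C8 and C6 form a ring of four atoms. That saddle point and the minima on both sides were optimised at B3LYP-D3(BJ)/def2-SVP, in gas phase. B3LYP/def2-SVP and M06-2X/def2-TZVP are single points on those geometries.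

How high is the barrier at the geometry's own level? What do the two single-point levels give for this same saddle point, and how far does each sit from the geometry's own level? What happens to the reaction energy?

Convention for these notes: energies are given in electronic energy at B3LYP-D3(BJ)/def2-SVP in the gas phase, unless something else is named, and a barrier is counted from the minimum at the reactant end of the path.

The geometry's own level gives a 57.5 kcal/mol barrier in electronic energy above the minimum at the reactant end of the path at B3LYP-D3(BJ)/def2-SVP in the gas phase. The first single point yields a 57.6 kcal/mol barrier in electronic energy above the minimum at the reactant end of the path at B3LYP/def2-SVP//B3LYP-D3(BJ)/def2-SVP in the gas phase. The second single point comes to a 63.1 kcal/mol barrier in electronic energy above the minimum at the reactant end of the path at M06-2X/def2-TZVP//B3LYP-D3(BJ)/def2-SVP in the gas phase.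

Now the two ends of the path, in the same order of levels. The geometry's own level has a reaction energy of -11.3 kcal/mol in electronic energy between the minima at the two ends of the path at B3LYP-D3(BJ)/def2-SVP in the gas phase. The first single point yields a reaction energy of -12.8 kcal/mol in electronic energy between the minima at the two ends of the path at B3LYP/def2-SVP//B3LYP-D3(BJ)/def2-SVP in the gas phase. The second single point comes to a reaction energy of -7.0 kcal/mol in electronic energy between the minima at the two ends of the path at M06-2X/def2-TZVP//B3LYP-D3(BJ)/def2-SVP in the gas phase.

Last come the shifts in the barrier against the geometry's own level. For the first single point, going from B3LYP-D3(BJ)/def2-SVP to B3LYP/def2-SVP//B3LYP-D3(BJ)/def2-SVP, in electronic energy in the gas phase, moves the barrier, counted from the minimum at the reactant end of the path, by 0.1 kcal/mol, which counts as about the same. For the second, going from B3LYP-D3(BJ)/def2-SVP to M06-2X/def2-TZVP//B3LYP-D3(BJ)/def2-SVP, in electronic energy in the gas phase, raises the barrier, counted from the minimum at the reactant end of the path, by 5.6 kcal/mol.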